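How far can the median of a class stand in for one of its members? The question can be put to a single case, and the case has to be read from its drawings before a number is asked for.

The reactant is `C#C[C@@H](C)[CH2:9][C:6]#[N:3]`. Its cyano group hangs on the methylene carbon C9 through the carbon C6, and N3 is the outer end of the triple bond. The product is `C#C[C@@H](C)[CH2:9][N+:3]#[C-:6]`. There the same two atoms are turned round: N3 is now the atom joined to C9 and bears a formal positive charge, while C6 is the terminal atom and bears a formal negative charge. The ethynyl group, the branch at the neighbouring carbon and the rest of the chain are drawn alike on both sides. Two bonds are therefore involved. C9-N3 forms. C9-C6 breaks. The reacting atoms C9, C6 and N3 form a ring of three atoms at the transition state.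

What makes this reaction one of a class, and over which reactions are the class's numbers counted? The members of the class share this much: C9-N3 forms, and C9-C6 breaks, from one reactant molecule, in the data set of Grambow, Pattanaik and Green, computed anew at B3LYP-D3(BJ)/def2-SVP. Nothing else is shared by rule. The numbers of the class are counted over 49 of the reactions of this class from the data set of Grambow, Pattanaik and Green that we have computed anew, drawn by lot, each with a path of our own that joins its two ends.

Before the median is trusted, a sceptic asks what kind of energy is meant. Here is the convention: unless something else is named, an energy here is an electronic energy at ωB97M-V/def2-TZVP on geometries from B3LYP-D3(BJ)/def2-SVP in the gas phase, and a barrier is counted from the minimum at the reactant end of the path. The next thing to know is how close such a stand-in comes among its own members. The test yields a mean absolute error of 6.3 kcal/mol for the card's own estimate of the barrier in electronic energy (the median of the other members), each member left out in turn. As a count, for 45% of the members the left-out estimate lies within two kcal/mol of the calculated barrier.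

Where, then, does the anchor lie? The card has a median barrier of the class of 58.4 kcal/mol in electronic energy above the minimum at the reactant end of the path. How wide is the upper side of the spread? It is marked by a 90th-percentile barrier of the class of 62.9 kcal/mol.

What does this say for the present case, if the case itself is kept out of the count? The result of that trial: the class card's estimate of 58.4 kcal/mol for the barrier in electronic energy above the minimum at the reactant end of the path at ωB97M-V/def2-TZVP//B3LYP-D3(BJ)/def2-SVP in the gas phase, made without this reaction, came out 0.2 kcal/mol too low.

Against what was the trial held? For the path of this reaction the calculation finds a barrier of 58.6 kcal/mol in electronic energy above the minimum at the reactant end of the path at ωB97M-V/def2-TZVP//B3LYP-D3(BJ)/def2-SVP in the gas phase. And where does the product end of the path lie? The two minima are separated by a reaction energy of 20.4 kcal/mol in electronic energy between the minima at the two ends of the path at ωB97M-V/def2-TZVP//B3LYP-D3(BJ)/def2-SVP in the gas phase. As to the place of the top on the path, the saddle point is central.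

Can the same card speak for geometry? For the forming bond the spread runs between a 10th-percentile C9-N3 length of 1.74 Å at the transition states of the class and a 90th-percentile C9-N3 length of 2.04 Å. For the breaking bond the card has a 10th-percentile C9-C6 length of 1.69 Å. For the new bond of this reaction, the class card's estimate of 1.85 Å for C9-N3 at the transition state, made without this reaction, came out 0.01 Å too short. For the old one, the class card's estimate of 1.80 Å for C9-C6 at the transition state, made without this reaction, came out exactly right. The optimised saddle point itself has lengths of 1.86 Å for C9-N3 and 1.80 Å for C9-C6 at the transition state.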